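Question: for the ring closure of `N/[CH:8]=[CH:3]/[C:9](N)=[C:7]=O` to `NC1=CC(N)C1=O`, how high is the barrier, and by how much does that number move when the level of theory is changed?

One bond has to be made: C8-C7 forms. It joins the chain carbon C8, which bears an amino group, to the ketene carbon C7, which bears the oxygen. The labelled reaction is `N[C:9](=[C:7]=O)/[CH:3]=[CH:8]/N>>N[C:9]1=[CH:3][CH:8](N)[C:7]1=O`. No bond of the open chain is cut. In the reactant C9 is joined to C7 and to C3, and C3 is joined to C8, so the new link turns the chain of four carbons into a four-membered carbocycle. The other three bonds of that chain change their order. C9-C7 drops to a single bond. C9-C3 rises to a double bond. C3-C8 drops to a single bond. At the saddle point the reacting atoms form a ring of four atoms: C7, C9, C3 and C8.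

The saddle point and the minima on both sides were optimised at B3LYP-D3(BJ)/def2-SVP. Every other level enters as a single point on those structures. Two things are open. What does each level give for the climb from the open chain to the saddle point? How does each of the other levels differ from the level of the geometries?

A convention comes before any energy: barriers are counted from the minimum at the reactant end of the path; unless something else is named they are given in electronic energy, in the gas phase, at B3LYP-D3(BJ)/def2-SVP.

As for the barriers, with the saddle point and the minima on both sides kept as optimised at B3LYP-D3(BJ)/def2-SVP, the barrier in electronic energy above the minimum at the reactant end of the path in the gas phase comes to 18.1 kcal/mol at B3LYP/def2-SVP, 21.8 kcal/mol at M06-2X/def2-TZVP and 17.6 kcal/mol at B3LYP-D3(BJ)/def2-SVP.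

The reaction energies are taken next, functional by functional. At the level of the geometries the calculation gives a reaction energy of -6.4 kcal/mol in electronic energy between the minima at the two ends of the path at B3LYP-D3(BJ)/def2-SVP in the gas phase. The same functional taken by itself gives a reaction energy of -6.1 kcal/mol in electronic energy between the minima at the two ends of the path at B3LYP/def2-SVP//B3LYP-D3(BJ)/def2-SVP in the gas phase. The other functional gives a reaction energy of -6.7 kcal/mol in electronic energy between the minima at the two ends of the path at M06-2X/def2-TZVP//B3LYP-D3(BJ)/def2-SVP in the gas phase.

Now the shifts of the barrier, in the same order of levels. By the calculation, going from B3LYP-D3(BJ)/def2-SVP to B3LYP/def2-SVP//B3LYP-D3(BJ)/def2-SVP, in electronic energy in the gas phase, moves the barrier, counted from the minimum at the reactant end of the path, by 0.5 kcal/mol, which counts as about the same. By the calculation again, going from B3LYP-D3(BJ)/def2-SVP to M06-2X/def2-TZVP//B3LYP-D3(BJ)/def2-SVP, in electronic energy in the gas phase, raises the barrier, counted from the minimum at the reactant end of the path, by 4.2 kcal/mol.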